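`C/[N:1]=[C:2](C)/[CH:4]=[C:8](/C)[O:3][C:5](=O)c1ccoc1>>C[N:1](/[C:2](C)=[CH:4]\[C:8](C)=[O:3])[C:5](=O)c1ccoc1`

`C/[N:1]=[C:2](C)/[CH:4]=[C:8](/C)[O:3][C:5](=O)c1ccncc1>>C[N:1](/[C:2](C)=[CH:4]\[C:8](C)=[O:3])[C:5](=O)c1ccncc1`

As drawn, from left to right, either reaction is a 1,5-shift of an acyl group from oxygen to nitrogen.

The single change between the two structures is the ring on C5. The 3-furyl member carries a furan ring, five ring atoms with one oxygen among them, joined to C5 through a ring carbon that is not next to that oxygen. The 4-pyridyl member carries a pyridine ring, six ring atoms with one nitrogen among them, joined to C5 through the ring carbon opposite that nitrogen. The rest of the reactant is drawn alike in both members. It is an open chain: N1 bears a methyl group and is double-bonded to C2, C2 bears a methyl group and is single-bonded to C4, and C4 bears one hydrogen and is double-bonded to C8. C8 bears a methyl group and O3, and O3 is the single-bonded oxygen of an ester whose carbonyl carbon is C5. In both members, N1-C5 forms and O3-C5 breaks, so the acyl group passes from O3 to N1. Along the chain, N1-C2 drops to a single bond, C2-C4 rises to a double bond, C4-C8 drops to a single bond and C8-O3 rises to a double bond. The changed ring stands directly on C5, an atom that gains one bond and loses another in this shift. Each product is a tertiary amide with N1 as its nitrogen, and the chain on N1 ends in a methyl ketone, with O3 as the ketone oxygen.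

The barriers are given at B3LYP-D3(BJ)/def2-SVP, in the gas phase, all of them; both kinds of energy are computed on one set of geometries, optimised at B3LYP-D3(BJ)/def2-SVP, with the harmonic frequencies from there; gaps of 1.0 kcal/mol or less are left uncalled; both members' barriers are counted from the reactant at its lowest located minimum; the free energies are for 298.15 K, each molecule taken as an ideal gas at 1 atm. In electronic energy the barrier is 6.8 kcal/mol for the 3-furyl member and 5.2 kcal/mol for the 4-pyridyl member: the 4-pyridyl member has the lower barrier, by 1.6 kcal/mol. The 3-furyl member's barrier stands at 8.4 kcal/mol and the 4-pyridyl member's at 6.6 kcal/mol in free energy; the gap is 1.8 kcal/mol, and the lower barrier is the 4-pyridyl member's. The barriers move by +1.6 kcal/mol for the 3-furyl member and by +1.4 kcal/mol for the 4-pyridyl member between electronic energy and free energy: the gap (the 4-pyridyl member's barrier less the 3-furyl member's) goes from -1.6 kcal/mol to -1.8 kcal/mol and so moves by 0.2 kcal/mol. Over 171 counted pairs, made of 150 reactions of this class, the median size of a barrier's move is 2.2 kcal/mol, that of a gap's move 0.4 kcal/mol; 1.0 kcal/mol or less is the move of eight gaps in ten; counted over the 104 pairs whose gap is called in electronic energy: the same order in free energy in 93, the other order in none, too close to call in 11; this pair is among those counted. Should a further pair of this class come up, what the gap is in electronic energy serves as the estimate in free energy, and eight of ten stay within 1.0 kcal/mol of that; a barrier by itself moves by 2.2 kcal/mol in the median, at least twice as far as a gap (0.4 kcal/mol); these numbers are on the change of the kind of energy alone, not on how true the harmonic treatment is. The gap of this pair moves by 0.2 kcal/mol, which lies within the 1.0 kcal/mol that covers eight cases of ten; the order of the two holds, with the 4-pyridyl member the lower in electronic energy as in free energy.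

How often such an estimate holds was counted on some computed cases of the class; for further cases it may hold less often.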